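The bonds to be made and broken can be read from the labelled reaction `Brc1ccc([NH2+:7][BH3-:6])cc1.O=[C:1]=[O:5]>>Brc1ccc([NH:7][BH2:6])cc1.O=[CH:1][OH:5]`. H7-O5 and H6-C1 form, while H7-N7 and B6-H6 break. As drawn, from left to right, this step is a transfer of two hydrogens from an amine borane to carbon dioxide. Both hydrogens leave the reactant `[BH3-:6][NH2+:7]c1ccc(Br)cc1`: H7 is bonded to N7, which carries the aryl ring and the formal positive charge, and H6 is bonded to B6, which carries the formal negative charge. In `O=[C:1]=[O:5]`, C1 receives H6 and O5 receives H7, and C1-O5 drops to a single bond. The products as drawn, `BNc1ccc(Br)cc1` and `O=CO`, carry no formal charges.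

The saddle point and the minima on both sides were optimised at B3LYP-D3(BJ)/def2-SVP, and each further level below is a single point on those geometries. Two questions are open. How high does the saddle point lie at each level? What energy separates the two sides of the reaction at each level?

The level is B3LYP-D3(BJ)/def2-SVP in the gas phase and the energies are given in electronic energy, unless something else is named; a barrier is counted from the separated molecules. For the level of the optimisation, the calculation finds a 13.9 kcal/mol barrier in electronic energy above the separated molecules at B3LYP-D3(BJ)/def2-SVP in the gas phase. The first single point yields a 16.3 kcal/mol barrier in electronic energy above the separated molecules at B3LYP-D3(BJ)/6-31G(d)//B3LYP-D3(BJ)/def2-SVP in the gas phase. The second yields a 15.5 kcal/mol barrier in electronic energy above the separated molecules at PBE0-D3(BJ)/def2-TZVP//B3LYP-D3(BJ)/def2-SVP in the gas phase. The series continues with a 17.3 kcal/mol barrier in electronic energy above the separated molecules at ωB97X-D/def2-SVP//B3LYP-D3(BJ)/def2-SVP in the gas phase, and then comes a 21.5 kcal/mol barrier in electronic energy above the separated molecules at ωB97X-D/def2-TZVP//B3LYP-D3(BJ)/def2-SVP in the gas phase. The final single point returns a 21.5 kcal/mol barrier in electronic energy above the separated molecules at ωB97M-V/def2-TZVP//B3LYP-D3(BJ)/def2-SVP in the gas phase.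

Now the two sides of the reaction, taken in the same sequence of levels. The optimisation level itself has a reaction energy of -6.4 kcal/mol in electronic energy between the separate, relaxed molecules of the two sides at B3LYP-D3(BJ)/def2-SVP in the gas phase. The next two single points give a reaction energy of -5.3 kcal/mol in electronic energy between the separate, relaxed molecules of the two sides at B3LYP-D3(BJ)/6-31G(d)//B3LYP-D3(BJ)/def2-SVP in the gas phase and a reaction energy of -4.6 kcal/mol in electronic energy between the separate, relaxed molecules of the two sides at PBE0-D3(BJ)/def2-TZVP//B3LYP-D3(BJ)/def2-SVP in the gas phase. After them come a reaction energy of -6.1 kcal/mol in electronic energy between the separate, relaxed molecules of the two sides at ωB97X-D/def2-SVP//B3LYP-D3(BJ)/def2-SVP in the gas phase and a reaction energy of -4.0 kcal/mol in electronic energy between the separate, relaxed molecules of the two sides at ωB97X-D/def2-TZVP//B3LYP-D3(BJ)/def2-SVP in the gas phase. The series closes with a reaction energy of -5.0 kcal/mol in electronic energy between the separate, relaxed molecules of the two sides at ωB97M-V/def2-TZVP//B3LYP-D3(BJ)/def2-SVP in the gas phase.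

How far does each single-point barrier stand from the barrier of the optimisation level? In the first comparison the two level names begin alike, and only the basis set differs. There, going from B3LYP-D3(BJ)/def2-SVP to B3LYP-D3(BJ)/6-31G(d)//B3LYP-D3(BJ)/def2-SVP, in electronic energy in the gas phase, raises the barrier, counted from the separated molecules, by 2.4 kcal/mol. The next comparison differs in both parts of the name, and for this pair going from B3LYP-D3(BJ)/def2-SVP to PBE0-D3(BJ)/def2-TZVP//B3LYP-D3(BJ)/def2-SVP, in electronic energy in the gas phase, raises the barrier, counted from the separated molecules, by 1.6 kcal/mol. The third pair shares its basis set, and here going from B3LYP-D3(BJ)/def2-SVP to ωB97X-D/def2-SVP//B3LYP-D3(BJ)/def2-SVP, in electronic energy in the gas phase, raises the barrier, counted from the separated molecules, by 3.4 kcal/mol. For the fourth pair, going from B3LYP-D3(BJ)/def2-SVP to ωB97X-D/def2-TZVP//B3LYP-D3(BJ)/def2-SVP, in electronic energy in the gas phase, raises the barrier, counted from the separated molecules, by 7.6 kcal/mol. The last comparison brings in the final single point of the series: going from B3LYP-D3(BJ)/def2-SVP to ωB97M-V/def2-TZVP//B3LYP-D3(BJ)/def2-SVP, in electronic energy in the gas phase, raises the barrier, counted from the separated molecules, by 7.6 kcal/mol.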